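I start with the drawing, as I do with any new substrate: `C[C:2]#[N+:3][N-:5]/[C:1](C)=[N:7]/c1cccc(Cl)c1>>C[c:2]1[n:3][n:5][c:1](C)[n:7]1-c1cccc(Cl)c1`. On the left, C2 carries a methyl group and sits in a triple bond to N3, which bears the formal plus charge. N5, next along the chain, bears the formal minus charge. C1 carries the second methyl group and is double-bonded to N7, and N7 carries the chlorophenyl group, with its chlorine in the meta position. So the nitrogen with the aryl group and the carbon with the first methyl group are the two ends that have to meet. One bond forms as drawn, C2-N7. On the right the formal charges are gone, and both methyl groups and the aryl group sit on a five-membered ring.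

As drawn, from left to right, this step is a ring closure of an N-imidoyl nitrile imine to a 4H-1,2,4-triazole.

The saddle point and the minima on both sides were optimised at B3LYP-D3(BJ)/def2-SVP. Every other level here is a single point on those structures. What does a change of level do to the barrier of this closure? How high is that barrier at each level? What follows is electronic energy at B3LYP-D3(BJ)/def2-SVP in the gas phase wherever nothing else is named, with each barrier counted from the reactant at its lowest located minimum.

Three other levels are on my list, and I take the shifts one at a time. For a swap of basis set alone, going from B3LYP-D3(BJ)/def2-SVP to B3LYP-D3(BJ)/6-31G(d)//B3LYP-D3(BJ)/def2-SVP, in electronic energy in the gas phase, moves the barrier, counted from the reactant at its lowest located minimum, by 1.0 kcal/mol, which counts as about the same. For a swap of functional alone, going from B3LYP-D3(BJ)/def2-SVP to ωB97X-D/def2-SVP//B3LYP-D3(BJ)/def2-SVP, in electronic energy in the gas phase, moves the barrier, counted from the reactant at its lowest located minimum, by 0.2 kcal/mol, which counts as about the same. With functional and basis set both swapped, going from B3LYP-D3(BJ)/def2-SVP to M06-2X/def2-TZVP//B3LYP-D3(BJ)/def2-SVP, in electronic energy in the gas phase, raises the barrier, counted from the reactant at its lowest located minimum, by 1.1 kcal/mol.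

Now the barriers themselves. The calculation gives this closure a barrier in electronic energy above the reactant at its lowest located minimum at B3LYP-D3(BJ)/def2-SVP in the gas phase that comes to 5.3 kcal/mol. The basis-set swap brings a barrier in electronic energy above the reactant at its lowest located minimum at B3LYP-D3(BJ)/6-31G(d)//B3LYP-D3(BJ)/def2-SVP in the gas phase that comes to 4.3 kcal/mol. The functional swap brings a barrier in electronic energy above the reactant at its lowest located minimum at ωB97X-D/def2-SVP//B3LYP-D3(BJ)/def2-SVP in the gas phase that comes to 5.5 kcal/mol. The double swap brings a barrier in electronic energy above the reactant at its lowest located minimum at M06-2X/def2-TZVP//B3LYP-D3(BJ)/def2-SVP in the gas phase that comes to 6.4 kcal/mol.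

What about the far end of the path, the ring against the open chain? The geometry's own level has a -50.3 kcal/mol reaction energy in electronic energy between the separate, relaxed molecules of the two sides at B3LYP-D3(BJ)/def2-SVP in the gas phase. The basis-set swap comes with a -52.7 kcal/mol reaction energy in electronic energy between the separate, relaxed molecules of the two sides at B3LYP-D3(BJ)/6-31G(d)//B3LYP-D3(BJ)/def2-SVP in the gas phase. The functional swap comes with a -57.1 kcal/mol reaction energy in electronic energy between the separate, relaxed molecules of the two sides at ωB97X-D/def2-SVP//B3LYP-D3(BJ)/def2-SVP in the gas phase. The double swap comes with a -53.2 kcal/mol reaction energy in electronic energy between the separate, relaxed molecules of the two sides at M06-2X/def2-TZVP//B3LYP-D3(BJ)/def2-SVP in the gas phase.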